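I begin with the structure as drawn, `CC(C)C[C:7]1=[CH:5][C@@H:4](C)[C:8](=[O:2])[CH2:1]1`. It is a five-membered ring with a ketone in it. C8 is the carbonyl carbon and carries O2. On one side of C8 sits C4, which bears a methyl group and one hydrogen. On the other side sits C1, a plain methylene. C1 is joined to C7, and C7 bears the isobutyl group. C7 is double-bonded to C5. C5 is bonded to C4 and carries one hydrogen.

Now the change. I write it down: `CC(C)C[C:7]1=[CH:5][C@@H:4](C)[C:8](=[O:2])[CH2:1]1>>CC(C)C[C:7](/[CH:5]=[CH:4]/C)=[CH2:1].[C-:8]#[O+:2]`. C4-C8 breaks. C1-C8 breaks. C8 and O2 leave as `[C-]#[O+]`, and C8-O2 rises to a triple bond. The four remaining ring carbons open into a diene: C7-C1 rises to a double bond, C4-C5 rises to a double bond, and C5-C7 drops to a single bond.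

Where is the fork? The bonds are the same on both paths. The difference lies in the geometry of the alkene at C4 and C5. One path gives the E-alkene `C=C(/C=C/C)CC(C)C`. The other gives the Z-alkene `C=C(/C=C\C)CC(C)C`. I call them the E-alkene path and the Z-alkene path.

The forecaster pictured the methyl group on C4 swinging outward on the E-alkene path and inward on the Z-alkene path. It reasoned that the choice would rest on that methyl group alone. The forecaster expected that an inward methyl would have to pass close to the inner hydrogen on C1 while the ring was still partly closed. It judged that this passage should carry a penalty that the outward swing would avoid. The forecaster expected that the E-alkene path would have the lower barrier. The forecaster also guessed a figure for the gap.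

For the energies, the level is ωB97M-V/def2-TZVP//B3LYP-D3(BJ)/def2-SVP in the gas phase and the energies are given in electronic energy, unless something else is named; a barrier is counted from the reactant at its lowest located minimum. The blind forecast that the E-alkene path would have the lower barrier holds: the barrier in electronic energy above the reactant at its lowest located minimum at ωB97M-V/def2-TZVP//B3LYP-D3(BJ)/def2-SVP in the gas phase on the Z-alkene path, 60.5 kcal/mol, is higher than that on the E-alkene path, 55.2 kcal/mol. On the size of the gap, the blind forecast of 3.5 kcal/mol for the gap by which the E-alkene path would lie below the other, both barriers taken in electronic energy above the reactant at its lowest located minimum at ωB97M-V/def2-TZVP//B3LYP-D3(BJ)/def2-SVP in the gas phase, came out 1.8 kcal/mol too small, which counts as a hit.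

I fix the difference between the two paths. The barrier in electronic energy above the reactant at its lowest located minimum at ωB97M-V/def2-TZVP//B3LYP-D3(BJ)/def2-SVP in the gas phase of the E-alkene path lies 5.3 kcal/mol below that of the Z-alkene path. On these two barriers, the E-alkene path is favoured over the Z-alkene path, of the paths computed. One more pair of barriers belongs here. The barrier in electronic energy above the reactant at its lowest located minimum at B3LYP-D3(BJ)/def2-SVP in the gas phase on the E-alkene path, 52.5 kcal/mol, is lower than that on the Z-alkene path, 57.3 kcal/mol. I turn to the product side. The reaction energy in electronic energy between the separate, relaxed molecules of the two sides at ωB97M-V/def2-TZVP//B3LYP-D3(BJ)/def2-SVP in the gas phase on the Z-alkene path, 26.7 kcal/mol, is higher than that on the E-alkene path, 24.4 kcal/mol.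

Now I go to the transition states themselves. Bond orders are Wiberg bond orders in the IAO basis, at B3LYP-D3(BJ)/def2-SVP. Where do the saddle points sit on the path? The transition state is central in both paths. The two breaking bonds come to 2.15 Å for C4-C8 and 2.09 Å for C1-C8 at the E-alkene transition state. On the other path they come to 2.10 Å for C4-C8 and 2.18 Å for C1-C8 at the Z-alkene transition state. At the E-alkene transition state, C4-C8 and C1-C8 are about equally far along. The two paths are about the same in the mean share of their change in bond order that the two breaking bonds have made and the synchronicity, all at the transition state. I set the paths side by side, one bond at a time. For the bond to the methyl-bearing carbon, C4-C8 at the Z-alkene transition state, 2.10 Å, is shorter than that bond at the E-alkene transition state, 2.15 Å. For the bond to the methylene carbon, C1-C8 at the E-alkene transition state, 2.09 Å, is shorter than that bond at the Z-alkene transition state, 2.18 Å.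

Does the C1-C8 distance at the transition state go along with the barrier in this pair?

In this pair the lower barrier in electronic energy above the reactant at its lowest located minimum at ωB97M-V/def2-TZVP//B3LYP-D3(BJ)/def2-SVP in the gas phase goes with the shorter C1-C8 distance at the transition state.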